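Student: What does this molecule become, atom by atom, and how far is its reaction energy corrected?

Tutor: Start with the groups at the reacting atoms, as drawn: `CCO[C-:9]([CH:2]=[CH2:3])[N+:5]#[C:6]C>>CCO[C:9]1=[CH:2][CH2:3][C:6](C)=[N:5]1`. As drawn, from left to right, this step is a 1,5-electrocyclisation of a C-vinyl nitrile ylide. On the left stands one open-chain molecule. C9 bears a formal negative charge and carries an ethoxy group. N5 bears a formal positive charge and is triply bonded to C6, and C6 carries a methyl group. C3 is the methylene end of the vinyl group on C9. On the right stands one molecule again, a five-membered ring of C9, C2, C3, C6 and N5, with no formal charge on any atom. The one new bond is C3-C6, and the drawing shows no bond broken. C9-C2, single on the left, rises to a double bond. C2-C3, double on the left, drops to a single bond. The carbon-nitrogen triple bond of the left side is drawn as a double bond in the ring.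

For both reaction energies the reactant side's energy is taken off the product side's: a difference between the reactant and the product, each at its lowest located minimum; in this class one molecule becomes another; energies, geometries and harmonic frequencies alike come from B3LYP-D3(BJ)/def2-SVP, gas phase; free energies are for ideal gases at 298.15 K, each species at 1 atm. The correction of this step is +3.6 kcal/mol: its reaction energy is -45.2 kcal/mol in electronic energy and -41.6 kcal/mol in free energy. Of this correction +1.1 kcal/mol is zero-point energy and thermal enthalpy and +2.5 kcal/mol the entropy term. Class aside, over 14,077 computed steps in which one molecule becomes another, none larger than 26 non-hydrogen atoms, around a median of 0.0 kcal/mol, four in five of the corrections lie from -1.7 kcal/mol to +2.8 kcal/mol; for a step whose class is not counted, that gives: the electronic reaction energy as it stands, margin 2.8 kcal/mol. The 99 steps counted for this class have their median correction at +3.4 kcal/mol, and four in five of the corrections lie between +2.6 kcal/mol and +4.0 kcal/mol; this step lies inside that range. On a further step of the class the estimate of the reaction energy in free energy is its electronic reaction energy plus 3.4 kcal/mol, give or take 0.8 kcal/mol, as far as that range reaches from the median; it is the correction's spread that the margin measures: how accurate the reaction energy is at this level is another matter. Worked on this step, the rule by the count of molecules keeps -45.2 kcal/mol; computed: -41.6 kcal/mol; 3.6 kcal/mol apart, outside the count's margin of 2.8 kcal/mol. The class's rule on this step: -45.2 kcal/mol plus 3.4 kcal/mol gives -41.8 kcal/mol, 0.2 kcal/mol from the computed -41.6 kcal/mol, inside the class's margin of 0.8 kcal/mol; on this step the class's rule is the closer of the two. With the geometries unchanged, a better level, ωB97M-V/def2-TZVP, gives this step an electronic reaction energy of -53.9 kcal/mol.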